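`c1ccc([C@H:2]2[CH:3]=[CH:5][CH:8]=[CH:6]2)nc1`

Two bonds carry this step. H2-C6 forms and H2-C2 breaks. I start there and work outward.

The reactant is `c1ccc([C@H:2]2[CH:3]=[CH:5][CH:8]=[CH:6]2)nc1`. It has a five-membered carbon ring. C2 holds the pyridyl group and also H2. C2 is joined to C3 on one side and to C6 on the other. The drawn double bonds are C3-C5 and C8-C6. The bond C5-C8 links them.

The product is `c1ccc([C:2]2=[CH:3][CH:5]=[CH:8][CH2:6]2)nc1`. Now the former H2 sits on C6, the ring neighbour of C2. So the hydrogen moves from one ring carbon to the adjacent one. The ring atoms stay where they are in the chain. The pyridyl group stays on C2.

The double bonds have to be redrawn. C2-C3 rises to a double bond. C3-C5 drops to a single bond. C5-C8 rises to a double bond. C8-C6 drops to a single bond. That is the full list: six bonds, and H2 is part of two of them.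

My questions. Where does H2 stand between C2 and C6 as the path runs? Where on the path does the transition state lie? How high is the barrier? Is there one stage or are there several?

I need conventions. For the energies, the level is B3LYP-D3(BJ)/def2-SVP in the gas phase and the energies are given in electronic energy, unless something else is named; a barrier is counted from the minimum at the reactant end of the path. For the bonds, by bond order is meant the Wiberg bond order in the IAO basis.

I begin near the reactant end and look at H2 and its two carbon partners. In the calculation, 5% into the stretch of the path in which the bonds change, the electronic energy at B3LYP-D3(BJ)/def2-SVP in the gas phase stands at 8.3 kcal/mol above the minimum at the reactant end of the path; H2-C6 is 1.90 Å long (bond order 0.04), H2-C2 is 1.13 Å long (0.82).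

Next I want the top of the path. I keep my eye on the same two distances, H2 to C2 and H2 to C6. Where is the top? The computed path says that the transition state lies at 49% of the stretch of the path in which the bonds change. At that place, 49% into the stretch of the path in which the bonds change, the electronic energy at B3LYP-D3(BJ)/def2-SVP in the gas phase stands at 21.1 kcal/mol above the minimum at the reactant end of the path; H2-C6 is 1.34 Å long (bond order 0.39), H2-C2 is 1.28 Å long (0.46).

How does the calculation classify this position? Judged by how far the bond changes have come, the transition state is central.

Now each of the two bonds to H2, taken by itself. For the new bond, H2-C6 reaches half of its change at 54% of the stretch of the path in which the bonds change. For the old bond, H2-C2 reaches half of its change at 50% of that stretch.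

And the count of stages? The answer is that along the path the bonds change in one stage.

What remains is the height. The path's own top corresponds to a barrier in electronic energy above the minimum at the reactant end of the path at B3LYP-D3(BJ)/def2-SVP in the gas phase that comes to 21.1 kcal/mol. A single-point energy on the same geometries yields a barrier in electronic energy above the minimum at the reactant end of the path at ωB97M-V/def2-TZVP//B3LYP-D3(BJ)/def2-SVP in the gas phase that comes to 22.6 kcal/mol.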